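`[H]/N=[C:8](/N)[C:1](=C)/[N:7]=[N:9]/N`

Two bonds have to be named at the outset: C8-N9 forms and C8-C1 breaks. The reactant is `[H]/N=[C:8](/N)[C:1](=C)/[N:7]=[N:9]/N`, the product `[H]/N=[C:8](/N)[N:9](N)[N:7]=[C:1]=C`. Reading the drawn structures, the amidine carbon C8, which carries an imine nitrogen and an amino group, leaves the vinylic carbon C1 and ends up on N9, the nitrogen that already bears an amino group. Between the two ends of this migration stands N7. As drawn, C1-N7 rises to a double bond, and N7-N9 drops to a single bond. At the saddle point the reacting atoms C8, C1, N7 and N9 form a ring of four atoms.

What has to be known next? A barrier is a number at some level, so the level has to be named before the number. The saddle point and the minima on both sides of it were optimised at B3LYP-D3(BJ)/def2-SVP in the gas phase; every other level enters as a single point on those structures. The convention is this: barriers are counted from the minimum at the reactant end of the path; unless something else is named they are given in electronic energy, in the gas phase, at B3LYP-D3(BJ)/def2-SVP.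

How high is the climb at the level that found the structures? What does the same functional give when its dispersion term is left out? And what does the level with another functional and another basis set give? The computed values come as one set: keeping the structures of the saddle point and of the minima on both sides as B3LYP-D3(BJ)/def2-SVP gave them, the barrier in electronic energy above the minimum at the reactant end of the path in the gas phase is 78.5 kcal/mol at B3LYP-D3(BJ)/def2-SVP, 79.1 kcal/mol at B3LYP/def2-SVP and 82.2 kcal/mol at ωB97M-V/def2-TZVP.

A sceptic then asks what lies at the other end of the path. At the geometry's own level the calculation finds a reaction energy of 29.1 kcal/mol in electronic energy between the minima at the two ends of the path at B3LYP-D3(BJ)/def2-SVP in the gas phase. The second level yields a reaction energy of 29.3 kcal/mol in electronic energy between the minima at the two ends of the path at B3LYP/def2-SVP//B3LYP-D3(BJ)/def2-SVP in the gas phase. The third level returns a reaction energy of 28.2 kcal/mol in electronic energy between the minima at the two ends of the path at ωB97M-V/def2-TZVP//B3LYP-D3(BJ)/def2-SVP in the gas phase.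

What remains is the size of each shift in the barrier, taken in the same order of levels. For the dispersion term, at B3LYP-D3(BJ)/def2-SVP, in electronic energy, the D3(BJ) dispersion term moves the barrier, counted from the minimum at the reactant end of the path, by 0.5 kcal/mol, which counts as about the same. For the third level, set against B3LYP-D3(BJ)/def2-SVP, ωB97M-V/def2-TZVP//B3LYP-D3(BJ)/def2-SVP raises the barrier, counted from the minimum at the reactant end of the path, by 3.6 kcal/mol, both in electronic energy in the gas phase.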